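Which of the two double bonds of this ester will nitrous oxide add across, and which way round?

Let us start with what the drawings show. The dipole is `[N-:4]=[N+:2]=[O:5]`: N4 stands at one end, N2 in the middle and O5 at the other end. The ester is `C=CC(=O)OC[CH:3]=[CH2:9]`, with its allyl double bond labelled. C3 carries the methylene group that leads to the ester oxygen, and C9 is a bare methylene end. The same molecule with its other double bond labelled is `C=CCOC(=O)[CH:10]=[CH2:7]`. Here C10 sits directly on the carbonyl carbon of the ester group, and C7 is again a methylene end.

That gives four paths, and each one forms two bonds. On path 1, drawn as `[N-:4]=[N+:2]=[O:5].C=CC(=O)OC[CH:3]=[CH2:9]>>C=CC(=O)OC[C@@H:3]1[N:4]=[N:2][O:5][CH2:9]1`, O5-C9 and N4-C3 form. Path 2 takes the same double bond the other way round, and O5-C3 and N4-C9 form. On path 3, O5-C10 and N4-C7 form, and on path 4, O5-C7 and N4-C10 form. C9-C3 drops to a single bond on paths 1 and 2, C10-C7 drops to a single bond on paths 3 and 4, and N2-O5 drops to a single bond on every path. Each product ring has five atoms: two carbons, N4, N2 and O5.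

Now for what these structures alone suggested. The forecaster reasoned that nitrous oxide would be a reluctant dipole with N4 as its nucleophilic end and O5 as its electrophilic end, but this assignment of the ends is probably mistaken: the oxygen is usually taken as the nucleophilic end and the terminal nitrogen as the electrophilic end. The forecaster argued that the dipole would be electron-poor and that the allylic double bond should be the better partner. It expected O5 to meet the terminal carbon C9 and N4 to go to C3. From its assignment of the dipole's ends, the forecaster judged that the reversed orientation would suffer a polarity mismatch. On the acrylate double bond, by the same assignment, N4 should bond at C7 and O5 at C10. On that basis the forecaster thought that path 4 would give the worst electronic pairing of the set. The forecaster expected that the barriers would run path 1, path 3, path 2, path 4 from lowest to highest.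

The level is ωB97M-V/def2-TZVP//B3LYP-D3(BJ)/def2-SVP in the gas phase, the energies are given in electronic energy and a barrier is counted from the separated molecules, unless something else is named. The blind forecast that the barriers would rise in the order path 1, path 3, path 2 and path 4 stays open: the calculation does not settle it: in rising order of the barrier in electronic energy above the separated molecules at ωB97M-V/def2-TZVP//B3LYP-D3(BJ)/def2-SVP in the gas phase: path 4, 27.2 kcal/mol, and path 2, 27.7 kcal/mol, and path 1, 27.8 kcal/mol, and path 3, 28.0 kcal/mol, about the same.

Path 4 and path 2 lie too close to name a winner: the barrier in electronic energy above the separated molecules at ωB97M-V/def2-TZVP//B3LYP-D3(BJ)/def2-SVP in the gas phase of path 4 and that of path 2 lie 0.5 kcal/mol apart, which counts as about the same. Across all four paths the calculation gives a range of 0.8 kcal/mol between the lowest and the highest value of the barrier in electronic energy above the separated molecules at ωB97M-V/def2-TZVP//B3LYP-D3(BJ)/def2-SVP in the gas phase in the series.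

What do the transition states look like? By bond order is meant the Wiberg bond order in the IAO basis, by charge the IAO charge, at B3LYP-D3(BJ)/def2-SVP. In each one the reacting atoms form a ring of five atoms, and at the transition states of paths 3 and 4 the ester carbonyl group is s-cis to the reacting double bond beside it. Path 1 shows lengths of 2.06 Å for O5-C9 and 2.03 Å for N4-C3 at the transition state of path 1. Path 2 shows lengths of 2.10 Å for O5-C3 and 1.99 Å for N4-C9 at the transition state of path 2. Path 3 shows lengths of 2.11 Å for O5-C10 and 1.92 Å for N4-C7 at the transition state of path 3, and at the transition state of path 3, O5-C10 is less advanced than N4-C7. Path 4 shows lengths of 1.98 Å for O5-C7 and 2.06 Å for N4-C10 at the transition state of path 4. The transition state is central in all four paths.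

Next look at the oxygen end of the dipole. On the C9-C3 double bond, O5 carries a charge of -0.27 e on O5 at the transition state of path 1 and a charge of -0.29 e on O5 at the transition state of path 2. On the C10-C7 double bond, O5 carries a charge of -0.28 e on O5 at the transition state of path 3 and a charge of -0.26 e on O5 at the transition state of path 4.

Finally, what about the products themselves? Set against the starting molecules, they come out in rising order of the reaction energy in electronic energy between the separate, relaxed molecules of the two sides at ωB97M-V/def2-TZVP//B3LYP-D3(BJ)/def2-SVP in the gas phase: path 2, -12.9 kcal/mol; path 1, -11.8 kcal/mol; path 3, -9.1 kcal/mol, and path 4, -8.4 kcal/mol, about the same.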